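The bonds to be made and broken in `COC(=O)[C:8]1=[C:7](c2cc(F)cc(F)c2)[C@@H:3]2O[C@H:1]1[CH:5]=[CH:2]2>>COC(=O)[c:8]1[c:7](-c2cc(F)cc(F)c2)[cH:3]o[cH:1]1.[CH:2]#[CH:5]` are these: C3-C2 and C1-C5 break, and no bond forms between atoms that stand apart on the left-hand side. As drawn, from left to right, this step is a retro-Diels-Alder loss of an alkyne from a 7-oxanorbornadiene to a furan. On the left stands one bicyclic molecule. C1 and C3 are its bridgeheads, each bearing one hydrogen, and three bridges link them: a lone oxygen atom, the two-carbon unit of C5 and C2, and the two-carbon unit of C8 and C7. C1 is joined to C5 and to C8, and C3 is joined to C2 and to C7. Both carbon bridges are drawn with a double bond, C5-C2 in one and C7-C8 in the other. C8 carries a methyl ester, attached through its carbonyl carbon. C7 carries a phenyl ring with fluorine at both positions meta to the point of attachment. On the right stand two separate molecules. One is a furan, a five-membered ring of four carbons and one oxygen. In this ring the oxygen is bonded to C1 and to C3, with C8 and C7 as the two remaining ring carbons. The other molecule is ethyne, the former bridge of C5 and C2, now bonded to no other heavy atom. With the furan written in localised bonds, C3-C7 rises to a double bond and C8-C1 rises to a double bond. C7-C8 drops to a single bond. C5-C2 rises to a triple bond. By reaction energy is meant the difference between the separate, relaxed molecules of the two sides; all energies are electronic energies in the gas phase; both levels are run on one set of geometries, from B3LYP-D3(BJ)/def2-SVP. From B3LYP-D3(BJ)/def2-SVP to B3LYP-D3(BJ)/def2-TZVP this step's reaction energy goes from 19.0 kcal/mol to 14.2 kcal/mol, a shift of -4.8 kcal/mol. In this class, with 242 steps counted, the same change of level shifts the reaction energy by -4.5 kcal/mol in the median, by -6.1 kcal/mol to -3.8 kcal/mol in eight of ten; this step, one of those counted, lies inside that span. Given a further step of the class, its reaction energy at B3LYP-D3(BJ)/def2-SVP less 4.5 kcal/mol stands for the one at B3LYP-D3(BJ)/def2-TZVP, usually to within 1.6 kcal/mol, that span's farthest reach from its median; such a margin covers the move from one level to the other and says nothing of the error left at the second. On this step: 19.0 kcal/mol less 4.5 kcal/mol gives 14.5 kcal/mol; the value computed at B3LYP-D3(BJ)/def2-TZVP is 14.2 kcal/mol, 0.3 kcal/mol away, inside the margin.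

How often such an estimate holds was counted on some computed cases of the class; for further cases it may hold less often.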